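The diazo compound `CC(=O)[CH:1]=[N+:7]=[N-:8]` bears an acetyl group and one hydrogen on its carbon terminus C1, and its nitrogen chain runs from C1 through N7 to the terminal N8. The alkyne `Fc1c(F)c(F)c(C[C:5]#[CH:3])c(F)c1F` has a hydrogen on its terminal carbon C3 and a pentafluorobenzyl group on its internal carbon C5. Each end of the diazo unit can meet either end of the triple bond, and two orientations exist. Either way the product holds a new ring of five atoms. On the path named substituted carbon at carbon, C1-C5 and N8-C3 form, giving `CC(=O)[C@@H:1]1[N:7]=[N:8][CH:3]=[C:5]1Cc1c(F)c(F)c(F)c(F)c1F`, in which C5 carries the pentafluorobenzyl group and is bonded directly to C1. On the path named substituted carbon at nitrogen, C1-C3 and N8-C5 form, giving `CC(=O)[C@H:1]1[N:7]=[N:8][C:5](Cc2c(F)c(F)c(F)c(F)c2F)=[CH:3]1`, in which C5 carries the same group and is bonded directly to N8. As drawn, C1-N7 drops to a single bond on each path, and the triple bond between C3 and C5 becomes a double bond.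

The forecaster reasoned that the acetyl group would pull electron density out of the dipole and make C1 the softer terminus. The forecaster reasoned that N8 would prefer a carbon building up some positive character. The forecaster thought that the benzylic carbon on C5 would act as a weak donor and give C3 the larger amplitude in both frontier orbitals. The forecaster expected that C1 would pair with C3 and that N8 would take C5. The forecaster argued that the opposite pairing would set the acetyl-bearing carbon next to the carbon with the pentafluorobenzyl arm. The forecaster argued that C1 and C5 would be an electronic mismatch. The forecaster expected that the substituted carbon at nitrogen path would have the lower barrier. Here the level is ωB97M-V/def2-TZVP//B3LYP-D3(BJ)/def2-SVP in the gas phase, energies are told in electronic energy and a barrier is measured from the separated molecules, save where something else is named. The blind forecast that the substituted carbon at nitrogen path would have the lower barrier does not hold: the barrier in electronic energy above the separated molecules at ωB97M-V/def2-TZVP//B3LYP-D3(BJ)/def2-SVP in the gas phase on the substituted carbon at carbon path, 18.0 kcal/mol, and that on the substituted carbon at nitrogen path, 17.1 kcal/mol, are about the same.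

Next come the two saddle points, where the reacting atoms form a ring of five atoms on each path. Both are s-trans: on each, the oxygen of the carbonyl group on C1 lies on the side of its bond to C1 away from the double bond C1-N7. Distance and bond order describe the new bonds there. The bond orders are of Wiberg's kind, in the IAO basis, at B3LYP-D3(BJ)/def2-SVP. The optimised structure for the pairing of C1 with C5 shows 2.32 Å for C1-C5 and 2.14 Å for N8-C3 at the transition state of the substituted carbon at carbon path. By bond order, C1-C5 has covered 30% of the way to its product bond order, and N8-C3 has covered 29% of the way to its product bond order. C1-C5 and N8-C3 are about equally far along at the transition state of the substituted carbon at carbon path. The rival pairing shows 2.19 Å for C1-C3 and 2.29 Å for N8-C5 at the transition state of the substituted carbon at nitrogen path. Here, by bond order, C1-C3 has covered 32% of the way to its product bond order, and N8-C5 has covered 25% of the way to its product bond order. The transition state is early in both paths.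

In the calculation, the barrier in electronic energy above the separated molecules at ωB97M-V/def2-TZVP//B3LYP-D3(BJ)/def2-SVP in the gas phase of the substituted carbon at nitrogen path and that of the substituted carbon at carbon path lie 0.9 kcal/mol apart, which counts as about the same. The substituted carbon at nitrogen path and the substituted carbon at carbon path lie too close to name a winner.

Each product holds all the atoms of both reactants, and the two are isomers. Their energies relative to the reactants come next. The reaction energy in electronic energy between the separate, relaxed molecules of the two sides at ωB97M-V/def2-TZVP//B3LYP-D3(BJ)/def2-SVP in the gas phase on the substituted carbon at carbon path, -50.9 kcal/mol, and that on the substituted carbon at nitrogen path, -50.9 kcal/mol, are about the same. One further pair of barriers remains. The barrier in electronic energy above the separated molecules at B3LYP-D3(BJ)/def2-SVP in the gas phase on the substituted carbon at carbon path, 12.3 kcal/mol, and that on the substituted carbon at nitrogen path, 12.5 kcal/mol, are about the same.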